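In `Clc1ccc(-c2cccc[n:3]2)cc1.[CH2:7]1[O:4][O:1]1>>Clc1ccc(-c2cccc[n+:3]2[O-:4])cc1.[CH2:7]=[O:1]`, the ring nitrogen N3 of the pyridine has an aryl group on the adjacent ring carbon, and that aryl ring carries chlorine at the position opposite the pyridine. The other molecule is a three-membered ring of C7, O4 and O1, with only hydrogens on C7. The step drawn here, read from left to right, is an oxidation of a pyridine at nitrogen to its N-oxide by a dioxirane. As drawn, N3-O4 forms, O4-O1 and O4-C7 break, and O1-C7 rises to a double bond.

The forecaster reasoned that the absence of alkyl groups at C7 would leave the transferring oxygen open to attack. The forecaster mistakenly judged this ring to be about as electrophilic as such rings get; dioxiranes with electron-withdrawing groups, such as trifluoromethyl, are more electrophilic. The forecaster thought the pyridine nitrogen a moderate nucleophile, and it reasoned that the aryl group beside N3 would partly obstruct the lone pair. The forecaster concluded that these influences should partly offset each other in the barrier. For the overall energy, the forecaster expected the lost ring, the weak oxygen-oxygen bond and the new carbon-oxygen double bond to drive the reaction. The forecaster thought the new nitrogen-oxygen bond a dative bond of moderate strength with charge separation. It reasoned that the balance should still favour the products.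

Unless something else is named, barriers are counted from the separated molecules and given in electronic energy, in the gas phase, at ωB97M-V/def2-TZVP//B3LYP-D3(BJ)/def2-SVP. The calculation gives a barrier of 20.3 kcal/mol at ωB97M-V/def2-TZVP//B3LYP-D3(BJ)/def2-SVP in the gas phase, in electronic energy, above the separated molecules. On the height of the saddle point, the blind forecast of 12.0 kcal/mol for the barrier in electronic energy above the separated molecules at ωB97M-V/def2-TZVP//B3LYP-D3(BJ)/def2-SVP in the gas phase turned out 8.3 kcal/mol too low.

The two partners also form a complex, a minimum at the reactant end of the path. From that starting point the saddle point stands at a barrier of 25.6 kcal/mol at ωB97M-V/def2-TZVP//B3LYP-D3(BJ)/def2-SVP in the gas phase, in electronic energy, above the complex of the two partners. The two zeros can also be compared at the level used to optimise the geometries. Counted from the complex of the two partners the barrier in electronic energy at B3LYP-D3(BJ)/def2-SVP in the gas phase is 6.8 kcal/mol higher than counted from the separated molecules. One caution: in a basis of this size each partner borrows the other's basis functions once the two are close, which lowers the complex and the transition state by a few kcal/mol against the separated molecules (basis-set superposition).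

The next question is what the choice of method and basis does on fixed geometries. On the geometries optimised at B3LYP-D3(BJ)/def2-SVP, the saddle point's and those of the minima on both sides, the barrier in electronic energy above the separated molecules in the gas phase comes to 9.3 kcal/mol at B3LYP-D3(BJ)/def2-SVP, 10.0 kcal/mol at B3LYP-D3(BJ)/def2-TZVP, 23.8 kcal/mol at M06-2X/def2-TZVP, 15.5 kcal/mol at ωB97X-D/6-311+G(d,p) and 20.3 kcal/mol at ωB97M-V/def2-TZVP. Going from B3LYP-D3(BJ)/def2-SVP to B3LYP-D3(BJ)/def2-TZVP//B3LYP-D3(BJ)/def2-SVP, in electronic energy in the gas phase, moves the barrier, counted from the separated molecules, by 0.7 kcal/mol: the two values count as about the same. Going from B3LYP-D3(BJ)/def2-SVP to ωB97X-D/6-311+G(d,p)//B3LYP-D3(BJ)/def2-SVP, in electronic energy in the gas phase, raises the barrier, counted from the separated molecules, by 6.2 kcal/mol. Going from B3LYP-D3(BJ)/def2-SVP to M06-2X/def2-TZVP//B3LYP-D3(BJ)/def2-SVP, in electronic energy in the gas phase, raises the barrier, counted from the separated molecules, by 14.5 kcal/mol.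

Continuum models of the surrounding medium come last. Going from the gas phase to a conductor-like polarizable continuum model of acetonitrile at B3LYP-D3(BJ)/def2-SVP, in electronic energy, lowers the barrier, counted from the separated molecules, by 7.7 kcal/mol. Going from the gas phase to the SMD (solvation model based on density) continuum model of acetonitrile at B3LYP-D3(BJ)/def2-SVP, in electronic energy, lowers the barrier, counted from the separated molecules, by 5.0 kcal/mol. Going from the gas phase to a conductor-like polarizable continuum model of toluene at B3LYP-D3(BJ)/def2-SVP, in electronic energy, lowers the barrier, counted from the separated molecules, by 3.8 kcal/mol. Going from the gas phase to the SMD (solvation model based on density) continuum model of toluene at B3LYP-D3(BJ)/def2-SVP, in electronic energy, lowers the barrier, counted from the separated molecules, by 2.4 kcal/mol.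

The step leads on to the two products. The path has a -26.3 kcal/mol reaction energy at ωB97M-V/def2-TZVP//B3LYP-D3(BJ)/def2-SVP in the gas phase, in electronic energy, between the minima at the two ends of the path. The calculation also has a -32.5 kcal/mol reaction energy at B3LYP-D3(BJ)/def2-SVP in the gas phase, in electronic energy, between the minima at the two ends of the path. The step shows a -25.4 kcal/mol reaction energy at ωB97M-V/def2-TZVP//B3LYP-D3(BJ)/def2-SVP in the gas phase, in electronic energy, between the separate, relaxed molecules of the two sides. The blind forecast of -42.0 kcal/mol for the reaction energy in electronic energy between the separate, relaxed molecules of the two sides at ωB97M-V/def2-TZVP//B3LYP-D3(BJ)/def2-SVP in the gas phase turned out 16.6 kcal/mol too low.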